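Let us put the phenyl member on the board: `c1ccc([N+:2](=[CH2:8])[O-:7])cc1.O=C[CH:3]=[CH2:5]>>O=C[C@@H:3]1[CH2:8][N:2](c2ccccc2)[O:7][CH2:5]1`. Now we rub out one group. The phenyl ring on N2 gives way to a tert-butyl group, the dipole becomes `C=[N+]([O-])C(C)(C)C`, and its partner stays `C=CC=O`. The whole reaction now reads `CC(C)(C)[N+:2](=[CH2:8])[O-:7].O=C[CH:3]=[CH2:5]>>CC(C)(C)[N:2]1[CH2:8][C@@H:3](C=O)[CH2:5][O:7]1`.

Where does the swapped group sit relative to the reacting atoms? We read that off the drawing. N2 carries a formal positive charge and O7 a formal negative one, and N2 is double-bonded to the methylene carbon C8. On the other molecule, C3 bears the formyl group and C5 is the methylene end of the double bond. Two bonds form, C8-C3 and O7-C5, and they close a five-membered ring of N2, C8, C3, C5 and O7. C8-N2 drops to a single bond, and so does C3-C5. N2 takes on no new bond of its own, yet it is bonded to both C8 and O7. The group therefore stands on the middle atom, next to both atoms of the dipole that react.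

That leaves us with some open questions. What does the swap do to the barrier? What happens at each of the two new bonds? Where does each step end?

We begin with the energies: unless something else is named, barriers are counted from the separated molecules and given in electronic energy, in the gas phase, at ωB97M-V/def2-TZVP//B3LYP-D3(BJ)/def2-SVP. Each member's transition state is the exo one; the endo paths are not compared here. Across the pair, from the phenyl member to the tert-butyl member the barrier in electronic energy above the separated molecules at ωB97M-V/def2-TZVP//B3LYP-D3(BJ)/def2-SVP in the gas phase goes up by 2.9 kcal/mol, from 5.4 kcal/mol to 8.3 kcal/mol.

Now we turn to the two transition states, and we fix our terms for them: by bond order is meant the Wiberg bond order in the IAO basis, by charge the IAO charge, at B3LYP-D3(BJ)/def2-SVP. Where does each one stand on its path? Here the calculation places them apart: the transition state of the phenyl member is early, and the transition state of the tert-butyl member is central.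

We take the bond on the carbon side of N2 to begin with. How long is it in each structure? C8-C3 at the transition state of the phenyl member, 2.27 Å, is longer than that bond at the transition state of the tert-butyl member, 2.20 Å. Then we cross to the oxygen side of N2, where O7 reaches for C5. O7-C5 at the transition state of the phenyl member, 2.02 Å, is longer than that bond at the transition state of the tert-butyl member, 1.94 Å.

What about the atoms at the ends of these new bonds? In the calculation, the two members are about the same in the charge on C8, the charge on O7, the charge on C3 and the charge on C5, all at the transition state.

Where does each step end, at the ring `O=C[C@H]1CON(c2ccccc2)C1` and at its tert-butyl counterpart `CC(C)(C)N1C[C@@H](C=O)CO1`? The reaction energy in electronic energy between the separate, relaxed molecules of the two sides at ωB97M-V/def2-TZVP//B3LYP-D3(BJ)/def2-SVP in the gas phase for the phenyl member, -35.9 kcal/mol, is lower than that for the tert-butyl member, -31.1 kcal/mol.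

For a second look at the two barriers, the barrier in electronic energy above the separated molecules at B3LYP-D3(BJ)/def2-SVP in the gas phase for the tert-butyl member, 4.1 kcal/mol, is higher than that for the phenyl member, 0.5 kcal/mol.

Does the O7-C5 distance at the transition state go along with the barrier here?

In this pair the lower barrier in electronic energy above the separated molecules at ωB97M-V/def2-TZVP//B3LYP-D3(BJ)/def2-SVP in the gas phase goes with the longer O7-C5 distance at the transition state.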